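Here is the molecule you will follow. `C[C@@H]1C[C@H](C)[CH2:5][N:4]([C:6](=[O:1])[c:3]2c(Cl)c3ccccc3[s:2]2)[CH2:7]1` Begin at the far end, on the benzene ring. It shares one edge with a thiophene ring, and that ring holds the sulfur S2. Step along the thiophene ring from the shared edge and you meet a carbon carrying chlorine. Its neighbour is C3, which is bonded to S2 and to the carbonyl carbon C6. The chlorine and the carbonyl group stand on neighbouring ring carbons, as you can see by tracing the drawing with your finger. C6 carries O1 and is bonded to N4, the nitrogen of a piperidine ring. From N4 the ring leaves through C5 and C7. The carbon beyond each of these carries a methyl group, and one further ring carbon joins those two methyl-bearing carbons. Now you have reached the moving part, C6-N4.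

What happens here is a rotation around the carbon-nitrogen bond of a tertiary amide. On one side of that bond stand O1 and C3, both attached to C6. On the other side stand C5 and C7, both attached to N4. A neural network potential named OrbMol v2 produced both energies and geometries. Start and end carry the same drawing, and you still have questions to put to it.

Which neighbour of N4 keeps company with O1? The side of O1 is held by C7 before the turn and by C5 after the turn. How far does the bond turn? The torsion O1-C6-N4-C5 passes from about 175° before the turn to 65° in the transition structure and to about -5° after the turn. Before the turn the dihedral angle O1-C6-N4-C7 is about 5°, at the saddle point -65°, after the turn about -175°. Where do the ring carbons stand at the top of the path? At the transition state C7 and C5 straddle the carbonyl plane and lean toward O1. What happens to the moving bond itself? At the saddle point C6-N4 stands at 1.43 Å; it is 1.35 Å before the turn and 1.35 Å after the turn. And what of the nitrogen? The sum of the three bond angles at N4 moves from 359° through about 340° at the transition state to 359°. Does the aromatic end stay still? The group joined through C6-C3 turns as well. The tilt about C6-C3, counted from flat, moves from about 85° through about 0° in the transition state to about 85°. What about the bond that carries it? C6-C3 is 1.50 Å before the turn, 1.47 Å at the saddle and 1.50 Å after the turn.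

Now for the cost. Numbers mean gas-phase electronic energy, measured from the starting form. The turn takes a barrier of 14.4 kcal/mol. The path began from a single initial conformer. Where does the path finish? The end lies at 0.0 kcal/mol against the start, which counts as level. Is there a second route? Only one of the two paths over the top was calculated. And what stands behind these numbers? OrbMol v2 was trained to match ωB97M-V with def2-TZVPD.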